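`[CH3:4][OH:9].COC[C:5](C1CCCC1)=[O:2]>>[CH2:4]=[O:9].COC[C@@H:5](C1CCCC1)[OH:2]`

`[CH3:4][OH:9].COC[C:5](CC(C)C)=[O:2]>>[CH2:4]=[O:9].COC[C@H:5](CC(C)C)[OH:2]`

Read from left to right, both reactions drawn here are of one class: each is an uncatalysed transfer of two hydrogens from an alcohol to a carbonyl group.

The two structures differ in a single group, the one on C5: a cyclopentyl group in the cyclopentyl member, an isobutyl group in the isobutyl member. The cyclopentyl group is a saturated ring of five carbons. The isobutyl group is an open chain of four carbons, branched at its second carbon. This group sits directly on C5, an atom that gains a bond in the reaction. In both members the alcohol is methanol, with C4 bonded to O9, H4 on C4 and H9 on O9. The carbonyl partner is a ketone: C5 is double-bonded to O2 and also carries a methoxymethyl group, the same in the two members. H4 passes from C4 to C5 and H9 from O9 to O2: the bonds H4-C5 and H9-O2 form, while H4-C4 and O9-H9 break. C4-O9 rises to a double bond, and C5-O2 drops to a single bond. The products of each member are formaldehyde, from methanol, and a secondary alcohol in which C5 bears the former H4, the hydroxyl group made up of O2 and the former H9, the methoxymethyl group and the varied group. C5 is a stereocentre in that alcohol, drawn with one configuration.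

The kind of energy and the medium stay the same throughout: electronic energy, in the gas phase; for either member a barrier is the height above the separated molecules; at 1.0 kcal/mol or less a gap counts as too close to call; the geometries come from B3LYP-D3(BJ)/def2-SVP for both levels. At B3LYP/def2-SVP the barrier is 25.9 kcal/mol for the cyclopentyl member and 27.5 kcal/mol for the isobutyl member, a gap of 1.6 kcal/mol with the cyclopentyl member as the lower. For the cyclopentyl member the barrier at B3LYP-D3(BJ)/def2-SVP is 20.7 kcal/mol, for the isobutyl member it is 22.3 kcal/mol; the cyclopentyl member's is the lower by 1.6 kcal/mol. Going from B3LYP/def2-SVP to B3LYP-D3(BJ)/def2-SVP, the barrier of the cyclopentyl member moves by -5.2 kcal/mol, that of the isobutyl member by -5.2 kcal/mol; the gap, the isobutyl member's barrier less the cyclopentyl member's, stays at +1.6 kcal/mol: no move, to the tenth. Among 250 counted pairs that 226 reactions of the class form, by size, the median move is 5.2 kcal/mol for a barrier and 0.6 kcal/mol for a gap, and eight gaps of ten move by 1.2 kcal/mol or less; counted over the 144 pairs whose gap is called at B3LYP/def2-SVP: the same order at B3LYP-D3(BJ)/def2-SVP in 111, the other order in none, too close to call in 33; this pair is among those counted. Where a further pair of the class comes in, the gap at B3LYP/def2-SVP stands for the gap at B3LYP-D3(BJ)/def2-SVP, give or take 1.2 kcal/mol in eight cases of ten; a single barrier is another matter: its median move, 5.2 kcal/mol, is at least twice the gap's, 0.6 kcal/mol; these numbers are on the change of level alone, not on how true either level is. This pair's own move of the gap, 0.0 kcal/mol, lies within the 1.2 kcal/mol of eight in ten; the cyclopentyl member has the lower barrier at B3LYP/def2-SVP and at B3LYP-D3(BJ)/def2-SVP alike: the order holds.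

How often such an estimate holds was counted on some computed cases of the class; for further cases it may hold less often.

The barriers are better taken from ωB97M-V/def2-TZVP, which on the same geometries gives 30.0 kcal/mol for the cyclopentyl member and 31.3 kcal/mol for the isobutyl member.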